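Here is today's step on the board: `CCC(C)=[C:2]=[O:4].CO[C:3](C)=[C:5]=O>>CC/C(C)=[C:2]1\[O:4][C:5](=O)[C@@:3]1(C)OC`. The forecaster's first thought on seeing it was that the methoxy group on C3 should feed electron density into that ketene, so C3 would behave as a soft nucleophilic carbon, much like the carbon of an enol ether, but that reasoning is mistaken: an enol ether is nucleophilic at the far carbon, not the one bearing the oxygen, and C3 is nucleophilic through the ketene's own polarisation.

As drawn, from left to right, this step is a [2+2] cycloaddition of two ketenes to a 4-alkylidene beta-lactone (the diketene type).

Partner A is `CCC(C)=[C:2]=[O:4]`, which bears C2 and O4, and partner B is `CO[C:3](C)=[C:5]=O`, which bears C3 and C5.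

Read the drawn product with me before we go on. C3-C2 and C5-O4 are the two new bonds, so a four-membered ring of C2, O4, C5 and C3 closes. C3 carries a methyl group and a methoxy group, and C5 keeps its carbonyl oxygen. C2 stays doubly bonded to the carbon with the ethyl and methyl groups.

What should attack what? The forecaster reasoned that C2, the central carbon of partner A, should be the electrophilic site. It expected C3 to attack C2, and it expected the C5-O4 bond to trail that attack. The closure of that second bond would come as C5 captured the charge building on O4.

How long should the two bonds be at the saddle point? The forecaster expected C3-C2 to have the distance of a partly formed carbon-carbon bond. It expected C5-O4 to stay noticeably longer.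

And how high should the step be? The forecaster judged that the substituents meeting near C3 and C2 would add to the cost, and it judged that the methoxy donation would pay some of that back. What should the saddle point look like along the path? The forecaster concluded that one advanced bond and one long bond should put the transition state about midway.

Now for what the calculation gives. The level is ωB97M-V/def2-TZVP//B3LYP-D3(BJ)/def2-SVP in the gas phase and the energies are given in free energy (harmonic, 1 atm), unless something else is named; a barrier is counted from the complex of the two partners.

How high is the climb? The barrier in free energy (harmonic, 1 atm) above the complex of the two partners in the gas phase, always with the saddle point and the minima on both sides as optimised at B3LYP-D3(BJ)/def2-SVP, comes to 24.3 kcal/mol at B3LYP-D3(BJ)/def2-SVP, 24.1 kcal/mol at M06-2X/6-31G(d), 22.5 kcal/mol at PBE0-D3(BJ)/def2-SVP, 27.1 kcal/mol at ωB97X-D/6-311+G(d,p) and 25.3 kcal/mol at ωB97M-V/def2-TZVP. The blind forecast of 25.0 kcal/mol for the barrier in free energy (harmonic, 1 atm) above the complex of the two partners at ωB97M-V/def2-TZVP//B3LYP-D3(BJ)/def2-SVP in the gas phase was 0.3 kcal/mol too low, which counts as a hit.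

What about the overall balance? The step comes with a reaction energy of -32.8 kcal/mol in free energy (harmonic, 1 atm) between the minima at the two ends of the path at ωB97M-V/def2-TZVP//B3LYP-D3(BJ)/def2-SVP in the gas phase.

And what does a surrounding medium do? Take the polar case: going from the gas phase to the SMD (solvation model based on density) continuum model of acetonitrile at B3LYP-D3(BJ)/def2-SVP, in electronic energy, moves the barrier, counted from the separated molecules, by 0.0 kcal/mol, which counts as about the same. Then take the other one: going from the gas phase to the SMD (solvation model based on density) continuum model of toluene at B3LYP-D3(BJ)/def2-SVP, in electronic energy, moves the barrier, counted from the separated molecules, by 0.5 kcal/mol, which counts as about the same.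

Let us look at the geometry next. The optimised structure has a single imaginary frequency of 373i cm-1. Of the stretching of the two forming bonds in the imaginary mode, C3-C2 makes up 51%, and of the stretching of the two forming bonds in the imaginary mode, C5-O4 makes up 49%.

Start with the new carbon-carbon bond. The optimised geometry has C3-C2 measuring 2.11 Å at the transition state. The forecast of 2.10 Å for C3-C2 was 0.01 Å too short, which counts as a hit.

Now the new carbon-oxygen bond. Here the geometry has C5-O4 measuring 2.24 Å. The forecast of 2.50 Å for C5-O4 was 0.26 Å too long.

What yardstick do you hold these against? Take C3-C2 measuring 1.53 Å at the product end of the path and C5-O4 measuring 1.39 Å.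

Now the bonding. The charges are IAO charges and the bond orders are of Wiberg's kind, in the IAO basis, at B3LYP-D3(BJ)/def2-SVP. How far have the new bonds come? The calculation assigns C3-C2 with a bond order of 0.32 at the transition state and C5-O4 with a bond order of 0.16. The two bonds inside the partners show C3-C5 with a bond order of 1.29 and C2-O4 with a bond order of 1.61.

Put those figures on a scale from start to finish. C3-C2 has covered 33% of the way to its product bond order, and C5-O4 has covered 16% of the way to its product bond order.

And the sequence along the path? Along the path C3-C2 changes before C5-O4, and along the path the bonds change in one stage.

Two summary figures remain. The forming bonds have a synchronicity of 0.64 at the transition state. On average the two forming bonds stand at 24% of their change in bond order at the transition state.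

The blind forecast that the transition state would be central does not hold: the saddle point is early.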